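Two bonds have to be made in `C/[CH:8]=[CH:1]/[CH:4]=[CH2:2].CCC[CH:6]=[O:5]>>CCC[C@H:6]1[CH2:2][CH:4]=[CH:1][C@@H:8](C)[O:5]1`: C2-C6 and C8-O5. The drawing asks for further changes, and each has to be checked against it. C6-O5 drops to a single bond. C2-C4 drops to a single bond, C1-C8 drops to a single bond, and C4-C1 rises to a double bond. The atoms C2, C4, C1, C8, O5 and C6 end up in a ring of six atoms, with a methyl group on C8 and a propyl chain on C6. The step drawn here, read from left to right, is a hetero-Diels-Alder reaction of a diene with a heterodienophile. The saddle point at issue is the endo one, with the propyl group as the reference.

A sceptic wants one thing settled before trusting any figure: what exactly is meant by the barrier of this step? From which point is it counted? Does it hold still when the method changes? Does the surrounding medium move it?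

The convention has to come first: the level is ωB97M-V/def2-TZVP//B3LYP-D3(BJ)/def2-SVP in the gas phase, the energies are given in electronic energy and a barrier is counted from the separated molecules, unless something else is named. On that footing the calculation gives a 23.8 kcal/mol barrier above the separated molecules, in electronic energy at ωB97M-V/def2-TZVP//B3LYP-D3(BJ)/def2-SVP in the gas phase.

That figure starts from molecules apart from each other. Yet the path itself begins at a minimum where the two partners already lie together. What does the count look like from there? Here the step has a 24.5 kcal/mol barrier above the complex of the two partners, in electronic energy at ωB97M-V/def2-TZVP//B3LYP-D3(BJ)/def2-SVP in the gas phase. How far apart do the two zeros lie at the level of the geometries? Counted from the complex of the two partners the barrier in electronic energy at B3LYP-D3(BJ)/def2-SVP in the gas phase is 1.2 kcal/mol higher than counted from the separated molecules. Keep basis-set superposition in mind: with a double-zeta basis, partners that sit close use each other's basis functions, so the complex and the saddle point both come out a few kcal/mol too low relative to the separated molecules.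

The zero is one question, and the method is another. What becomes of the figure when the structures stay and only the energy method changes? Keeping the structures of the saddle point and of the minima on both sides as B3LYP-D3(BJ)/def2-SVP gave them, the barrier in electronic energy above the separated molecules in the gas phase is 19.3 kcal/mol at B3LYP-D3(BJ)/def2-SVP, 21.1 kcal/mol at M06-2X/6-31G(d), 24.2 kcal/mol at M06-2X/def2-TZVP, 24.0 kcal/mol at ωB97X-D/6-311+G(d,p) and 23.8 kcal/mol at ωB97M-V/def2-TZVP. How large is each move away from the level of the geometries? Going from B3LYP-D3(BJ)/def2-SVP to M06-2X/6-31G(d)//B3LYP-D3(BJ)/def2-SVP, in electronic energy in the gas phase, raises the barrier, counted from the separated molecules, by 1.8 kcal/mol. Two further shifts remain to be stated: going from B3LYP-D3(BJ)/def2-SVP to M06-2X/def2-TZVP//B3LYP-D3(BJ)/def2-SVP, in electronic energy in the gas phase, raises the barrier, counted from the separated molecules, by 4.9 kcal/mol, and going from B3LYP-D3(BJ)/def2-SVP to ωB97X-D/6-311+G(d,p)//B3LYP-D3(BJ)/def2-SVP, in electronic energy in the gas phase, raises the barrier, counted from the separated molecules, by 4.7 kcal/mol.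

Last comes the medium. What does a continuum around the molecules do to the count? Going from the gas phase to a conductor-like polarizable continuum model of acetonitrile at B3LYP-D3(BJ)/def2-SVP, in electronic energy, raises the barrier, counted from the separated molecules, by 1.7 kcal/mol, and going from the gas phase to the SMD (solvation model based on density) continuum model of acetonitrile at B3LYP-D3(BJ)/def2-SVP, in electronic energy, raises the barrier, counted from the separated molecules, by 1.7 kcal/mol. For the other solvent, going from the gas phase to a conductor-like polarizable continuum model of toluene at B3LYP-D3(BJ)/def2-SVP, in electronic energy, moves the barrier, counted from the separated molecules, by 0.9 kcal/mol: the two values count as about the same. Its second model needs its own figure: going from the gas phase to the SMD (solvation model based on density) continuum model of toluene at B3LYP-D3(BJ)/def2-SVP, in electronic energy, raises the barrier, counted from the separated molecules, by 1.2 kcal/mol.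

That leaves the product end of the path: what separates the two minima? The step shows a reaction energy of -23.3 kcal/mol between the minima at the two ends of the path, in electronic energy at ωB97M-V/def2-TZVP//B3LYP-D3(BJ)/def2-SVP in the gas phase. The calculation gives a reaction energy of -21.8 kcal/mol between the minima at the two ends of the path, in electronic energy at B3LYP-D3(BJ)/def2-SVP in the gas phase.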